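`[BH3-:8][NH3+:3].COC[C:6](C(F)F)=[O:7]>>[BH2:8][NH2:3].COC[C@@H:6](C(F)F)[OH:7]`

`[BH3-:8][NH3+:3].COC[C:6](c1ccncc1)=[O:7]>>[BH2:8][NH2:3].COC[C@@H:6](c1ccncc1)[OH:7]`

The pair shown is made of two reactions of a single class: from left to right as drawn, a transfer of two hydrogens from an amine borane to a carbonyl group each time.

One group is swapped between the two structures: C6 bears a difluoromethyl group in the difluoromethyl member and a 4-pyridyl group in the 4-pyridyl member. The left-hand side of each reaction holds two molecules: the amine borane, with H8 on B8 and H3 on N3, and a ketone, with C6 double-bonded to O7 and a methoxymethyl group on C6 beside the swapped group. The right-hand side also holds two molecules: B8 joined to N3 with two hydrogens left on each atom, and a secondary alcohol. In both members, the right-hand side has two bonds that the left-hand side lacks, H8-C6 and H3-O7, and two bonds are gone, B8-H8 and H3-N3. C6-O7 drops to a single bond. The swapped group sits directly on C6, an atom whose bonds change, on both sides of each reaction, and O7 stands one bond away from C6. The difluoromethyl group is attached through its own carbon, which carries two fluorines and a hydrogen. The 4-pyridyl group is a six-membered ring attached through the carbon opposite its ring nitrogen. B8 and N3 stand in a separate molecule from the swapped group on both sides.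

Reactants and products keep the structures optimised at B3LYP-D3(BJ)/def2-SVP, at whichever level their energy is computed; right-hand side less left-hand side, taken between the separate, relaxed molecules of the two sides: that is either member's reaction energy; reaction energies are ranked with their signs, the more negative being the lower, and not ranked at 1.0 kcal/mol or less apart; the reaction energies compared are electronic ones, for the gas phase.

At B3LYP-D3(BJ)/def2-SVP the reaction energy of the difluoromethyl member is -28.5 kcal/mol and that of the 4-pyridyl member -21.5 kcal/mol, so that the difluoromethyl member lies 7.0 kcal/mol lower.

At B3LYP-D3(BJ)/def2-TZVP the difluoromethyl member shows a reaction energy of -28.5 kcal/mol, the 4-pyridyl member one of -22.7 kcal/mol; the difference comes to 5.8 kcal/mol, and the lower value belongs to the difluoromethyl member.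

The difference, the 4-pyridyl member's reaction energy less the difluoromethyl member's, is itself a reaction energy: that of a formal exchange, the 4-pyridyl member's reaction run forwards and the difluoromethyl member's run backwards.

The difluoromethyl member's reaction energy shifts by 0.0 kcal/mol between B3LYP-D3(BJ)/def2-SVP and B3LYP-D3(BJ)/def2-TZVP; the 4-pyridyl member's shifts by -1.2 kcal/mol; the difference was +7.0 kcal/mol and becomes +5.8 kcal/mol: a change of 1.2 kcal/mol.

Within the class (271 counted pairs from 249 reactions), the median shift of a reaction energy is 0.5 kcal/mol in size, the median change of a difference 0.4 kcal/mol; eight in ten differences change by 1.0 kcal/mol or less; a lower member can be named at B3LYP-D3(BJ)/def2-SVP in 198 pairs: at B3LYP-D3(BJ)/def2-TZVP the same member is lower in 187, the other in none, and the call is too close in 11; that count includes this pair.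

Looking ahead to the next pair of this class, the difference at B3LYP-D3(BJ)/def2-TZVP can be put equal to the one at B3LYP-D3(BJ)/def2-SVP, a rule that is off by 1.0 kcal/mol or less eight times out of ten; of the 198 ranked pairs the ranking survives in 187; single reaction energies are shifted more, but less than twice as much: 0.5 kcal/mol against 0.4 kcal/mol in the median; the 1.0 kcal/mol reflects how the differences scatter, not how accurate either level is.

This pair: a change of 1.2 kcal/mol in the difference, outside the 1.0 kcal/mol that covers eight pairs in ten; and the difluoromethyl member keeps the lower reaction energy from B3LYP-D3(BJ)/def2-SVP to B3LYP-D3(BJ)/def2-TZVP.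

How often such an estimate holds was counted on some computed cases of the class; for further cases it may hold less often.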